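`C[CH:6]=[O:9].C=[C:3]=[N:2]C`

Let us start with the bonds. N2-C6 forms and C3-O9 forms; those are the two new bonds. Alongside them, C6-O9 drops to a single bond and N2-C3 drops to a single bond. On the board we have the aldehyde `C[CH:6]=[O:9]` and its partner `C=[C:3]=[N:2]C`, and they join to give `C=[C:3]1[O:9][CH:6](C)[N:2]1C`. In the aldehyde, C6 carries a methyl group and a hydrogen and is doubly bonded to O9. In the partner, C3 is the middle atom of the cumulated unit, with a methylene end on one side and N2 on the other, and N2 carries a methyl group. In the product the methylene end is still doubly bonded to C3 and stays outside the ring.

At the saddle point the reacting atoms N2, C3, O9 and C6 form a ring of four atoms.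

Now we need an energy, and with it a convention, which we write down once: the level is B3LYP-D3(BJ)/def2-SVP in the gas phase and the energies are given in electronic energy, unless something else is named; a barrier is counted from the separated molecules.

What do we want to know? How high is the climb at the level where the geometries were found? How does the number move when we keep those structures and change only the level? And what does the dispersion term contribute?

We take the levels one name after another: with the saddle point and the minima on both sides kept as optimised at B3LYP-D3(BJ)/def2-SVP, the barrier in electronic energy above the separated molecules in the gas phase comes to 33.2 kcal/mol at B3LYP-D3(BJ)/def2-SVP, 38.0 kcal/mol at B3LYP/def2-SVP, 35.9 kcal/mol at M06-2X/def2-TZVP and 34.8 kcal/mol at ωB97M-V/def2-TZVP.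

That settles the barriers themselves. The first two entries share everything except the dispersion term, and here at B3LYP-D3(BJ)/def2-SVP, in electronic energy, the D3(BJ) dispersion term lowers the barrier, counted from the separated molecules, by 4.8 kcal/mol.

Next we turn to the two levels with the triple-zeta basis, in the same order as above. For the first of them, set against B3LYP-D3(BJ)/def2-SVP, M06-2X/def2-TZVP//B3LYP-D3(BJ)/def2-SVP raises the barrier, counted from the separated molecules, by 2.7 kcal/mol, both in electronic energy in the gas phase.

For the second, set against B3LYP-D3(BJ)/def2-SVP, ωB97M-V/def2-TZVP//B3LYP-D3(BJ)/def2-SVP raises the barrier, counted from the separated molecules, by 1.7 kcal/mol, both in electronic energy in the gas phase.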